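How high is the barrier in each of the molecules taken up here? In each the step is a turn about the bond between two aromatic rings, through the plane. All the geometries and energies below share a single origin. The source of geometries and energies is the neural network potential OrbMol v2. Every bond stays intact along each path, and start and end are drawn alike. The drawing therefore has a clear job: it tells the reader which atoms flank each axis and which of them meet on the way through.

We begin with case A, `O=[N+:6]([O-])[c:3]1ccc[cH:1][c:5]1-[c:8]1[n:2](C2CCCCC2)cn[cH:4]1`, where C5-C8 joins a benzene ring to an imidazole ring. Next to the axis of case A, C3 bears a nitro group, C1 bears a hydrogen, N2 bears a branched alkyl carbon and C4 bears a hydrogen. That branched carbon belongs to a cyclohexyl ring, and the benzene ring carries its nitrogen-bearing group alone. In the flat form of case A C3 lines up with C4, and C1 with N2. A turn about N6-C3 of case A comes with the motion. The twist of one ring against the other of case A reads 0° at the saddle point, against about 80° at the start and about 80° at the end. Here N6 is the nitrogen of the group on C3, and H4 is the atom on C4. Where C3 of case A passes C4, N6···H4 closes to 2.26 Å at the saddle point.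

Case B, `C[O:12][c:11]1cc(/C=C2\OC(O)=C(c3cc(Cl)cc(Cl)c3)C2=O)c[cH:13][c:14]1-[c:10]1[c:9](C(F)(F)F)ccc[cH:15]1`, joins a pair of benzene rings through C14-C10. The ring holding C14 also carries a side chain, away from the axis, that ends in an oxygen-containing ring with a dichlorophenyl group attached. Of the four atoms beside the axis of case B, C13 bears a hydrogen, C11 bears a methoxy group, C15 bears a hydrogen and C9 bears a trifluoromethyl group. Going through the plane brings C11 of case B past C15 and C13 past C9. The angle between the two ring planes of case B is about 85° at the start, 0° at the saddle point and about 85° at the end. The atoms to follow are the oxygen on C11 and the hydrogen on C15. At the saddle point, where C11 of case B meets C15, O12···H15 is down to 1.87 Å.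

Case C, `COc1cc(Nc2nc3cc[cH:18][c:23](-[c:24]4[c:17]([O:20]C)ccc(F)[cH:19]4)[c:21]3o2)cc(OC)c1OC`, joins a fluorine-bearing benzene ring through C24-C23 to the benzene portion of a benzoxazole. At the far end of that fused system, an amino link leads to a trimethoxyphenyl group. Next to the axis of case C, C19 bears a hydrogen, C17 bears a methoxy group, C18 bears a hydrogen and C21 belongs to a fused ring. The fluorine sits on the carbon beside C19, and the oxygen of the fused ring sits on C21. In the flat form of case C C17 lines up with C18, and C19 with C21. The twist about C24-C23 of case C reads 0° at the saddle point, against about 50° at the start and about 50° at the end. The pair to follow consists of the oxygen on C17 and the hydrogen on C18. Where C17 of case C passes C18, O20···H18 closes to 2.02 Å at the saddle point.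

How do the barriers rank? The scale is gas-phase electronic energy, and a barrier counts from the starting form. The calculation gives a 12.2 kcal/mol barrier for case A and a 17.4 kcal/mol barrier for case B. Beside these stands a climb of 4.7 kcal/mol to the saddle point for case C. One starting conformer of each molecule was followed. The end of case A lies at 0.0 kcal/mol against the start, which counts as level. End minus start of case B comes to 0.0 kcal/mol, and the two count as level. The end of case C lies at 0.1 kcal/mol against the start, which counts as level. Ranked by rising barrier: case C, case A, case B. That order belongs to the paths followed here. These are different molecules, so a gap in barrier need not come from the axis alone. Each case carries its own rings and its own groups away from the axis. One saddle point was located for each molecule, and no further one was sought. A last word concerns the origin of these energies. The potential learned to reproduce ωB97M-V/def2-TZVPD energies and forces.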